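In `CCC[Si-:8](CCC)[S@H+:5]CC>>CCC[SiH:8](CCC)[S:5]CC`, the bond to be made is Si8-H5 and the bond to be broken is S5-H5.

The step drawn here, read from left to right, is a shift of a hydrogen from sulfur to silicon in the Lewis adduct of a silylene with a single thiol molecule, the second half of the insertion into the S-H bond, computed in the gas phase.

What is the reactant? It is neutral overall and is drawn with separated formal charges: minus on Si8, plus on S5. Si8 carries two propyl groups, each bound through the end carbon of its chain, and its third bond goes to S5. S5 has three bonds, to Si8, to H5 and to the methylene carbon of an ethyl group, and the drawing gives it a defined configuration.

What is the product? It is a silane with no formal charges. Si8 has four bonds: to the two propyl groups, to the former H5 and to S5. S5 has two bonds, to Si8 and to the ethyl group, and the drawing gives it no defined configuration.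

How many molecules take part? One stands on each side of the arrow, and H5 stays within that molecule.

Barriers are heights above the reactant at its lowest located minimum; the level is B3LYP-D3(BJ)/def2-SVP throughout, and the kind of energy is electronic; every structure stays as optimised in the gas phase; a solvent model changes the energy alone.

From the gas phase to a conductor-like polarizable continuum model of acetonitrile this step's barrier goes from 11.8 kcal/mol to 15.1 kcal/mol, and the shift is +3.3 kcal/mol.

Among the steps counted for the class, 141 in all, the median of the shifts is +3.7 kcal/mol, and +2.8 kcal/mol to +4.6 kcal/mol is the span of eight in ten; this step is one of the counted; it lies within that span.

As for a further step of this class, the barrier in the conductor-like model of acetonitrile is estimated as the one in the gas phase plus 3.7 kcal/mol, the margin being 0.9 kcal/mol (so far does the span reach from its median); what the margin covers is the shift's spread among the counted steps, not a model's error.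

On the present step 11.8 kcal/mol plus 3.7 kcal/mol comes out at 15.5 kcal/mol; computed in the conductor-like model of acetonitrile, the barrier is 15.1 kcal/mol, and that leaves 0.4 kcal/mol, inside the margin; without the 3.7 kcal/mol of the rule the gap is 3.3 kcal/mol.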